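`CC(C)[N+:5]([BH3-:6])=[C:2](C)C>>CC(C)[N:5]([BH2:6])[CH:2](C)C`

`CC(C)(C)[N+:5]([BH3-:6])=[C:2](C)C>>CC(C)(C)[N:5]([BH2:6])[CH:2](C)C`

Each of the two reactions drawn here, read from left to right, is a hydride shift from boron to carbon in the Lewis adduct of a borane and an imine.

Same core in the isopropyl member and the tert-butyl member: N5 carries a formal positive charge, is double-bonded to C2 and is bonded to B6, which holds three hydrogens and a formal negative charge. C2 bears two methyl groups. The bond changes are shared too: B6-H6 breaks, H6-C2 forms, and C2-N5 drops to a single bond. One group differs, the one on N5: isopropyl in the isopropyl member, tert-butyl in the tert-butyl member. It sits directly on N5, an atom of the double bond that is lost, and N5 is bonded to both C2 and B6, the two atoms that trade H6. Both products are neutral. C2 now carries the former H6 and its two methyl groups, making a new isopropyl group on N5, and B6 stays on N5 with two hydrogens. The isopropyl member ends with two isopropyl groups on N5, the tert-butyl member with one tert-butyl group and one isopropyl group.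

Which barrier is the lower is said only for gaps over 1.0 kcal/mol; each structure is the one optimised in the gas phase, with the solvent model added by a single-point calculation; the zero of both barriers is the reactant at its lowest located minimum; electronic energy and the level B3LYP-D3(BJ)/def2-SVP apply to every barrier here.

In the gas phase, the isopropyl member has a barrier of 27.0 kcal/mol and the tert-butyl member one of 21.2 kcal/mol; the tert-butyl member's is the lower by 5.8 kcal/mol.

For the isopropyl member the barrier in a conductor-like polarizable continuum model of toluene is 28.3 kcal/mol, for the tert-butyl member it is 22.8 kcal/mol: the tert-butyl member has the lower barrier, by 5.5 kcal/mol.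

The barriers move by +1.3 kcal/mol for the isopropyl member and by +1.6 kcal/mol for the tert-butyl member between the gas phase and the conductor-like model of toluene; the gap between the two, counted as the tert-butyl member's barrier less the isopropyl member's, changes from -5.8 kcal/mol to -5.5 kcal/mol, by 0.3 kcal/mol.

For the 115 pairs counted in this class, which 80 reactions make up, a gap moves by 0.3 kcal/mol in the median where a barrier moves by 1.4 kcal/mol (sizes alone), and by 0.6 kcal/mol or less in eight pairs of ten; the order that is called in the gas phase, in 75 pairs, stands in the conductor-like model of toluene in 71, is turned round in none and is too close to call in 4; this pair is one of those counted.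

Turning to a further pair of the class, the gap in the gas phase carries over to the conductor-like model of toluene as it is, within 0.6 kcal/mol in eight cases of ten; a single barrier is another matter: its median move, 1.4 kcal/mol, is at least twice the gap's, 0.3 kcal/mol; the 0.6 kcal/mol comes from the spread of the gaps' moves and says nothing of the error of the continuum model.

The gap of this pair moves by 0.3 kcal/mol, which lies within the 0.6 kcal/mol that covers eight cases of ten; and the order stands: the lower barrier is the tert-butyl member's in the gas phase and in the conductor-like model of toluene.

How often such an estimate holds was counted on some computed cases of the class; for further cases it may hold less often.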